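Groups at the reacting atoms, as drawn in `CC(=O)c1cccc[c:9]1[O:2]/[C:3](C)=[N:6]/C>>CC(=O)c1cccc[c:9]1[N:6](C)[C:3](C)=[O:2]`: C9 is a carbon of a benzene ring and carries O2, and the ring carbon next to C9 carries an acetyl group. The step drawn here, read from left to right, is a Chapman rearrangement.

The left-hand molecule is a neutral aryl imidate with no formal charges. O2 links the aryl ring to C3, with a single bond to each side. C3 carries a methyl group and has its double bond to N6. N6 carries the other methyl group of the imidate part and no hydrogen. O2 and N6 are both attached to C3, so C3 is the one atom between them. The other four ring carbons carry hydrogen and nothing else. The acetyl group is on neither list of changing bonds: its carbonyl and its methyl group are drawn alike on both sides.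

Four bonds change, all of them among C9, O2, C3 and N6, and no second molecule enters, so the two structures are isomers. C9-O2 breaks. O2-C3 rises to a double bond. C3-N6 drops to a single bond. The new bond is C9-N6, which makes the product a tertiary amide: C9 now bears N6, N6 bears the aryl ring, its methyl group and C3, and C3 bears a carbonyl oxygen, O2, beside its methyl group. The six-membered carbon ring is intact, and the acetyl group now stands next to the amide nitrogen on the ring.

Both barriers are electronic energies in the gas phase, counted from the reactant at its lowest located minimum, on geometries from B3LYP-D3(BJ)/def2-SVP. From M06-2X/def2-TZVP to ωB97M-V/def2-TZVP this step's barrier goes from 34.9 kcal/mol to 32.6 kcal/mol: by -2.3 kcal/mol. In its class, 102 steps computed alike, the same change comes to -3.0 kcal/mol in the median and to between -3.7 kcal/mol and -2.7 kcal/mol in eight of ten: this step lies over the upper end of that span. What to allow for on a next step of this class computed alike: 0.7 kcal/mol around the barrier at M06-2X/def2-TZVP with the class's median added, as in eight of ten or more of these steps. This step's own sum, 31.9 kcal/mol, misses its barrier at ωB97M-V/def2-TZVP by 0.7 kcal/mol: within the allowance.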